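`C[C@@H]1[C@@H](C=O)[C@H:9]2[CH:5]=[CH:3][C@@H:6]1[N:4]=[N:2]2>>C[C@@H]1[C@@H](C=O)[CH:9]=[CH:5][CH:3]=[CH:6]1.[N:4]#[N:2]`

`C[C@H]1[C@H](S(C)(=O)=O)[C@@H:9]2[CH:5]=[CH:3][C@H:6]1[N:4]=[N:2]2>>C[C@H]1[C@H](S(C)(=O)=O)[CH:9]=[CH:5][CH:3]=[CH:6]1.[N:4]#[N:2]`

The pair shown is made of two reactions of a single class: each time, from left to right as drawn, a retro-Diels-Alder loss of dinitrogen from the bridged adduct of an azine and an alkene or allene.

The formyl member and the methylsulfonyl member change the same bonds, between the same labelled atoms. Each left-hand side is one bridged molecule: a six-membered carbon ring spanned by a bridge of two doubly bonded nitrogen atoms, with a methyl group on one ring carbon. Each right-hand side is two separate molecules: a cyclohexadiene ring and dinitrogen. On the left-hand side, the bridge is attached at C6 through N4 and at C9 through N2, and C5 and C3 are joined by a double bond. The bonds C6-N4 and N2-C9 break, so the two nitrogen atoms stand apart from the carbon ring on the right-hand side. C6-C3 rises to a double bond, and so does C9-C5; C5-C3 drops to a single bond, and N4-N2 rises to a triple bond. One group differs: the formyl member carries a formyl group where the methylsulfonyl member carries a methylsulfonyl group. On the left-hand side, that group stands on the ring carbon bonded to C9, next to an atom whose bonds change. On the right-hand side, it stands on the same carbon, still bonded to C9, which is now doubly bonded to C5.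

The level B3LYP-D3(BJ)/def2-SVP and electronic energy are common to the four reaction energies; structures are not part of the comparison: reactants and products are the gas-phase ones in both media; reaction energies are ranked with their signs, the more negative being the lower, and not ranked at 1.0 kcal/mol or less apart; either member's reaction energy is a difference between the separate, relaxed molecules of the two sides: right-hand side less left-hand side.

The formyl member has a reaction energy of -34.5 kcal/mol in the gas phase, the methylsulfonyl member one of -37.8 kcal/mol, so that the methylsulfonyl member lies 3.3 kcal/mol lower.

The formyl member's reaction energy in a conductor-like polarizable continuum model of toluene amounts to -32.9 kcal/mol, the methylsulfonyl member's to -35.9 kcal/mol: a difference of 3.0 kcal/mol, and the methylsulfonyl member lies lower.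

The difference, the methylsulfonyl member's reaction energy less the formyl member's, is itself a reaction energy: that of a formal exchange, the methylsulfonyl member's reaction run forwards and the formyl member's run backwards.

As the medium changes, the formyl member's reaction energy shifts by +1.6 kcal/mol, the methylsulfonyl member's by +1.9 kcal/mol; that takes the difference from -3.3 kcal/mol to -3.0 kcal/mol: a change of 0.3 kcal/mol.

For 416 counted pairs from 385 reactions of the class, a reaction energy shifts by 1.3 kcal/mol in the median, a difference by 0.2 kcal/mol (sizes only); eight in ten differences change by 0.4 kcal/mol at most; 191 pairs can be ranked in the gas phase, and in the conductor-like model of toluene the ranking is unchanged in 179, reversed in none and lost, as too close, in 12; the pairs counted for the class include this pair.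

On a further pair from this class, take the difference as it stands in the gas phase and use that value in the conductor-like model of toluene: eight pairs out of ten stay within 0.4 kcal/mol; the ranking is kept in 179 of 191 ranked pairs; single reaction energies are shifted at least twice as much, 1.3 kcal/mol against 0.2 kcal/mol in the median; the accuracy of the continuum model is not what these counts test.

For this pair the rule is off by 0.3 kcal/mol, a miss within the 0.4 kcal/mol that covers eight pairs in ten; the methylsulfonyl member stays the lower member, in the gas phase and in the conductor-like model of toluene.

How often such an estimate holds was counted on some computed cases of the class; for further cases it may hold less often.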